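`C[Si-:2](C)[S@@H+:8]c1ccc(C(F)(F)F)cc1`

In the drawing, two methyl groups sit on Si2, and S8 next to it carries H8 and a benzene ring: `C[Si-:2](C)[S@@H+:8]c1ccc(C(F)(F)F)cc1>>C[SiH:2](C)[S:8]c1ccc(C(F)(F)F)cc1`. The step drawn here, read from left to right, is a shift of a hydrogen from sulfur to silicon in the Lewis adduct of a silylene with a single thiol molecule, the second half of the insertion into the S-H bond, computed in the gas phase. On the left, Si2 bears a formal negative charge and has three neighbours, the two methyl carbons and S8, with no hydrogen on it. S8 bears a formal positive charge and also has three neighbours: Si2, H8 and one ring carbon. The ring is six-membered, and the trifluoromethyl group stands on the ring carbon para to the one bonded to S8. Si2 and S8 are directly bonded, so H8 passes between neighbouring atoms. As drawn, the S8-H8 bond breaks and the Si2-H8 bond forms. In the product, Si2 is a neutral silicon with four neighbours, the former H8 being the new one, and S8 is a neutral sulfur with two neighbours, Si2 and the ring carbon. Barriers from the reactant at its lowest located minimum, in electronic energy, in the gas phase, on geometries optimised at B3LYP-D3(BJ)/def2-SVP. This step's barrier reads 5.4 kcal/mol at B3LYP-D3(BJ)/def2-SVP and 10.3 kcal/mol at ωB97M-V/def2-TZVP, a move by +4.9 kcal/mol. For that change the class's median is +3.7 kcal/mol over 141 steps computed alike; eight of ten lie between +2.9 kcal/mol and +4.8 kcal/mol; this step lies over the upper end of that span. Take what B3LYP-D3(BJ)/def2-SVP gives for the barrier of a next step computed alike, add the class's median, and the result estimates the ωB97M-V/def2-TZVP barrier within an allowance of 1.1 kcal/mol: for eight of ten or more of the counted steps the allowance was enough. With nothing added this step's barriers at B3LYP-D3(BJ)/def2-SVP and at ωB97M-V/def2-TZVP lie 4.9 kcal/mol apart; counting the median in, the sum is 9.1 kcal/mol, the distance 1.2 kcal/mol: outside the allowance. This step is itself among the 141 steps counted.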